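`N[C:5]1(/[C:9]([OH:3])=[CH:6]\O)CC1`

Two bonds between carbon atoms define this step: C5-C6 forms and C5-C9 breaks. In the reactant `N[C:5]1(/[C:9]([OH:3])=[CH:6]\O)CC1`, C5 is the cyclopropane carbon that carries the amino group, and it is attached to C9, the carbon of the double bond that bears the hydroxyl oxygen O3. C6, the other carbon of that double bond, carries a hydroxyl group of its own and one hydrogen. In the product `[H]/[O+:3]=[C-:9]/[CH:6](O)[C:5]1(N)CC1`, C5 is attached to C6, the cyclopropane ring and the amino group are unchanged, and C9 is left with two neighbours only, C6 and O3. As drawn, C9 bears a negative formal charge and O3 a positive one. The bond C9-O3 rises to a double bond, and the bond C9-C6 drops to a single bond. The whole substituted cyclopropyl group thus moves from one carbon of the former double bond to its neighbour. At the saddle point the reacting atoms C5, C6 and C9 form a ring of three atoms.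

The saddle point and the minima on both sides of it were optimised at B3LYP-D3(BJ)/def2-SVP; every other level discussed below is a single point on those geometries. Two questions are open. How high is the barrier of such a shift, and how much energy separates the two minima? And what happens to each number when the level is changed while the geometries stay as they are?

A convention is needed at this point: unless something else is named, an energy here is an electronic energy at B3LYP-D3(BJ)/def2-SVP in the gas phase, and a barrier is counted from the minimum at the reactant end of the path. For the migration the calculation gives a barrier of 68.5 kcal/mol in electronic energy above the minimum at the reactant end of the path at B3LYP-D3(BJ)/def2-SVP in the gas phase. Across the step it gives a reaction energy of 49.4 kcal/mol in electronic energy between the minima at the two ends of the path at B3LYP-D3(BJ)/def2-SVP in the gas phase.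

The levels are taken by functional, beginning with the same functional and basis set without the dispersion term. Here the calculation gives a barrier of 68.8 kcal/mol in electronic energy above the minimum at the reactant end of the path at B3LYP/def2-SVP//B3LYP-D3(BJ)/def2-SVP in the gas phase, and going from B3LYP-D3(BJ)/def2-SVP to B3LYP/def2-SVP//B3LYP-D3(BJ)/def2-SVP, in electronic energy in the gas phase, moves the barrier, counted from the minimum at the reactant end of the path, by 0.3 kcal/mol, which counts as about the same. The two minima are separated by a reaction energy of 49.2 kcal/mol in electronic energy between the minima at the two ends of the path at B3LYP/def2-SVP//B3LYP-D3(BJ)/def2-SVP in the gas phase.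

The second functional comes with the triple-zeta basis set. The calculation gives a barrier of 65.9 kcal/mol in electronic energy above the minimum at the reactant end of the path at M06-2X/def2-TZVP//B3LYP-D3(BJ)/def2-SVP in the gas phase, and going from B3LYP-D3(BJ)/def2-SVP to M06-2X/def2-TZVP//B3LYP-D3(BJ)/def2-SVP, in electronic energy in the gas phase, lowers the barrier, counted from the minimum at the reactant end of the path, by 2.6 kcal/mol. Beside it stands a reaction energy of 45.6 kcal/mol in electronic energy between the minima at the two ends of the path at M06-2X/def2-TZVP//B3LYP-D3(BJ)/def2-SVP in the gas phase.

The third functional uses that same triple-zeta basis set. The calculation gives a barrier of 64.7 kcal/mol in electronic energy above the minimum at the reactant end of the path at ωB97M-V/def2-TZVP//B3LYP-D3(BJ)/def2-SVP in the gas phase, along with a reaction energy of 42.9 kcal/mol in electronic energy between the minima at the two ends of the path at ωB97M-V/def2-TZVP//B3LYP-D3(BJ)/def2-SVP in the gas phase. For this saddle point, going from B3LYP-D3(BJ)/def2-SVP to ωB97M-V/def2-TZVP//B3LYP-D3(BJ)/def2-SVP, in electronic energy in the gas phase, lowers the barrier, counted from the minimum at the reactant end of the path, by 3.8 kcal/mol.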